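What stands on the ring as drawn? The reactant is `CO[C@H:4]1[C:2](=O)[CH:5]=[C:8]1OC(C)(C)C`, with a four-membered ring of carbon atoms. C4 is the one saturated ring carbon: it carries a methoxy group and a hydrogen, and it is a stereocentre. One neighbour of C4 is C2, the carbonyl carbon. The other neighbour is C8, which carries the tert-butoxy group. C5 carries a hydrogen, and the ring's double bond joins C5 to C8.

Which bond is lost? The product is `CO/[CH:4]=[C:8](\OC(C)(C)C)[CH:5]=[C:2]=O`, an open chain with no ring left. Its carbon chain runs C4, C8, C5, C2, with C4 and C2 as its two ends. These two atoms are bonded in the reactant and apart in the product: C2-C4 breaks. That one break opens the ring, and no new sigma bond forms anywhere.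

What becomes of the other ring bonds? Three of them change their order. C8-C4 rises to a double bond, and C4 is a stereocentre no more. C5-C8 drops to a single bond. C2-C5 rises to a double bond, which leaves C2 with two double bonds, one to C5 and one to its oxygen: the chain ends in a ketene. No hydrogen moves, the methoxy group stays on C4, and the tert-butoxy group stays on C8.

How is the new double bond drawn? The product has a defined geometry there. The methoxy group on C4 stands on the same side of C8-C4 as the tert-butoxy group on C8, and the arm that ends in the ketene stands on the other side.

How high is the barrier of this ring opening?

No structure was relaxed in a solvent: each number there rests on single points at the gas-phase geometries and is set against the gas phase; energies are electronic, at B3LYP-D3(BJ)/def2-SVP, the barrier counted from the minimum at the reactant end of the path; 0.5 kcal/mol or less counts as about the same. The calculation finds for the ring opening a barrier of 21.7 kcal/mol in the gas phase. With the conductor-like model, acetonitrile raises the barrier by 2.3 kcal/mol; toluene raises it by 1.2 kcal/mol. With SMD, acetonitrile raises the barrier by 2.7 kcal/mol; toluene raises it by 1.8 kcal/mol. Between the conductor-like model and SMD the barrier differs most for toluene: by 0.6 kcal/mol, SMD's being the higher.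

Charges are IAO charges. The labelled atoms are the ring carbons of the reactant, C2, C4, C5 and C8: C2-C4 breaks, C2-C5 rises to a double bond, C8-C4 rises to a double bond, and C5-C8 drops to a single bond. The labelled atoms bear about as much charge, whatever its sign, at the transition state as at the reactant end of the path. Of every 100 steps computed alike whose labelled atoms bear about as much charge, signs aside, at the transition state, acetonitrile in the conductor-like model lowers the barrier in 51, leaves it about the same in 33 and raises it in 16: this step is one of the 16 with the higher barrier; in SMD acetonitrile raises this step's barrier.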